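Which bonds change in `FC(F)(F)O[C@H:1]1[CH2:11][C@H:4]2[CH:9]=[CH:6][C@@H:7]1[CH:2]=[CH:5]2>>FC(F)(F)O[CH:1]=[CH2:11].[cH:4]1[cH:9][cH:6][cH:7][cH:2][cH:5]1`, and how high is its barrier?

The bonds that have to break are C4-C11 and C7-C1; the new bonding lies between atoms already joined. The step drawn here, read from left to right, is a retro-Diels-Alder loss of an alkene from a bicyclooctadiene to an arene. The reactant has two bridgehead carbons, C4 and C7, each bearing one hydrogen, and three bridges link them. C4 is bonded to C9 and C5, and C7 to C6 and C2; C9 and C6 share a double bond, as do C2 and C5. The third bridge runs from C4 through the methylene carbon C11 to C1 and on to C7. C1 carries one hydrogen and the trifluoromethoxy group, attached through its oxygen. Once C4-C11 and C7-C1 are broken, this saturated bridge leaves as an alkene: C1-C11 rises to a double bond, C1 now bears the oxygen substituent and a hydrogen at one end of it, and C11 is a methylene end. The six carbons C4, C9, C6, C7, C2 and C5 are left as a benzene ring, with one hydrogen on each.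

Geometries from B3LYP-D3(BJ)/def2-SVP; on them electronic energies in the gas phase, barriers from the reactant at its lowest located minimum. 34.0 kcal/mol at B3LYP/def2-SVP, 32.8 kcal/mol at B3LYP-D3(BJ)/def2-SVP: this step's barrier moves by -1.2 kcal/mol between the two. In its class, 124 steps computed alike, the same change comes to -1.1 kcal/mol in the median and to between -1.5 kcal/mol and -0.8 kcal/mol in eight of ten: this step lies inside that span. What carries over to a next step computed alike is the barrier at B3LYP/def2-SVP plus the class's median, with an allowance of 0.4 kcal/mol, as an estimate of the barrier at B3LYP-D3(BJ)/def2-SVP: it held in eight of ten or more of these steps. Left as it stands, this step's 34.0 kcal/mol at B3LYP/def2-SVP lies 1.2 kcal/mol from its barrier at B3LYP-D3(BJ)/def2-SVP; the sum with the median, 32.9 kcal/mol, is 0.1 kcal/mol off, within the allowance. This step is itself among the 124 steps counted.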